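The nitrone `CC(=O)/[CH:6]=[N+:4](/C)[O-:5]` carries an acetyl group on C6 and a methyl group on N4, and its oxygen O5 bears a formal negative charge. The alkyne `COC(=O)OC[C:3]#[CH:7]` ends in the terminal carbon C7, and its internal carbon C3 bears the chain. The methoxycarbonyloxy member reacts as drawn: `CC(=O)/[CH:6]=[N+:4](/C)[O-:5].COC(=O)OC[C:3]#[CH:7]>>COC(=O)OC[C:3]1=[CH:7][C@@H:6](C(C)=O)[N:4](C)[O:5]1`. Two bonds form, C6-C7 and O5-C3, and C6-N4 drops to a single bond and C3-C7 to a double bond, so a five-membered ring closes. The (methoxycarbonyl)methyl member differs in one group: `CC(=O)/[CH:6]=[N+:4](/C)[O-:5].COC(=O)CC[C:3]#[CH:7]>>COC(=O)CC[C:3]1=[CH:7][C@H:6](C(C)=O)[N:4](C)[O:5]1`. In both members C3 carries a methylene. That methylene bears an oxygen of the carbonate in the methoxycarbonyloxy member, and a second methylene leading to the ester carbonyl in the (methoxycarbonyl)methyl member. The change sits not on a reacting atom but on an atom next to one.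

The forecaster reasoned that the acetyl group would leave the dipole electron-poor and the alkyne as the electron-rich partner. The forecaster argued that the oxygen on the methylene would pull density out of the triple bond and make the alkyne a poorer donor toward the nitrone. The ester behind the second methylene was expected to pull only weakly at C3. The forecaster concluded that the (methoxycarbonyl)methyl member would have the lower barrier, and it guessed the size of the gap.

What follows is electronic energy at ωB97M-V/def2-TZVP on geometries from B3LYP-D3(BJ)/def2-SVP in the gas phase, with each barrier counted from the separated molecules, wherever nothing else is named. For the two barriers, the blind forecast that the (methoxycarbonyl)methyl member would have the lower barrier does not hold: the barrier in electronic energy above the separated molecules at ωB97M-V/def2-TZVP//B3LYP-D3(BJ)/def2-SVP in the gas phase for the methoxycarbonyloxy member, 8.1 kcal/mol, is lower than that for the (methoxycarbonyl)methyl member, 10.6 kcal/mol. The blind forecast of 1.2 kcal/mol for the gap by which the (methoxycarbonyl)methyl member would lie below the other, both barriers taken in electronic energy above the separated molecules at ωB97M-V/def2-TZVP//B3LYP-D3(BJ)/def2-SVP in the gas phase, came out 3.7 kcal/mol too large. Read from one member to the other, the barrier in electronic energy above the separated molecules at ωB97M-V/def2-TZVP//B3LYP-D3(BJ)/def2-SVP in the gas phase of the methoxycarbonyloxy member lies 2.5 kcal/mol below that of the (methoxycarbonyl)methyl member.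

At the transition states the questions concern C6-C7 and O5-C3, the bonds that form. The charges are IAO charges and the bond orders are of Wiberg's kind, in the IAO basis, at B3LYP-D3(BJ)/def2-SVP. The transition state is early in both members. Bond by bond and atom by atom, the two members are about the same in the C6-C7 distance, the O5-C3 distance, the charge on C6, the charge on O5, the charge on C7 and the charge on C3, all at the transition state. The products come next, and the reaction energy in electronic energy between the separate, relaxed molecules of the two sides at ωB97M-V/def2-TZVP//B3LYP-D3(BJ)/def2-SVP in the gas phase for the (methoxycarbonyl)methyl member, -52.5 kcal/mol, and that for the methoxycarbonyloxy member, -53.5 kcal/mol, are about the same. A second pair of barriers comes from the method of the geometries: the barrier in electronic energy above the separated molecules at B3LYP-D3(BJ)/def2-SVP in the gas phase for the methoxycarbonyloxy member, 4.0 kcal/mol, is lower than that for the (methoxycarbonyl)methyl member, 5.6 kcal/mol.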